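The ring of atoms in which the bonds change has four members at the saddle point, and all four can be picked out of the drawn reaction `C[C:6](=O)[OH:1].C/[CH:8]=[CH:3]/N>>C[C:6](=O)[C@@H:3](N)[C@H:8](C)[OH:1]`. A class here gathers steps in which the same bonds change; in this step a carbon-carbon bond forms, a carbon-oxygen bond forms, a carbon-oxygen bond breaks and a carbon-carbon double bond becomes a single bond; its fellow members are steps that start from two molecules, from a public data set, recomputed here. In the steps of one class the same bonds change and the same ones share an atom; the members have at most 10 non-hydrogen atoms. One of the two molecules is acetic acid, `C[C:6](=O)[OH:1]`. Its carboxyl carbon C6 carries a methyl group, a carbonyl oxygen and the hydroxyl oxygen O1, and O1 bears the acidic hydrogen. The other molecule is an enamine, `C/[CH:8]=[CH:3]/N`, drawn with the methyl and amino groups trans across the double bond between C3 and C8. C3 carries the amino group and one hydrogen. C8 carries the methyl group and one hydrogen. The four reacting atoms are O1, C6, C3 and C8. C6-C3 forms, joining the carboxyl carbon to the alkene carbon with the amino group. O1-C8 forms, joining the hydroxyl oxygen to the alkene carbon with the methyl group. C6-O1 breaks, and C3-C8 drops to a single bond. The product, `C[C:6](=O)[C@@H:3](N)[C@H:8](C)[OH:1]`, is a ketone with its carbonyl at C6. C3 now bears the acetyl group, and C8 bears the hydroxyl group; each of these two carbons is drawn as a stereocentre. The two barriers are taken from the separated molecules; one level serves throughout, B3LYP-D3(BJ)/def2-SVP, for geometries and harmonic frequencies too; free energies are for ideal gases at 1 atm each, 298.15 K; in this class two molecules meet at the saddle point. To the electronic barrier are added the changes in zero-point energy and thermal enthalpy and the entropy term, which is minus the temperature times the change in entropy. In free energy the barrier of this step reads 68.0 kcal/mol, in electronic energy 54.1 kcal/mol: they differ by the correction, +13.9 kcal/mol. Taken alone the entropy term amounts to +14.3 kcal/mol; joining two freely moving molecules into one unit at the saddle point trades translation and rotation for vibration. Among 170 steps of this class the correction runs from +9.8 kcal/mol to +14.2 kcal/mol in four cases of five, with +12.6 kcal/mol as its median; the step told here lies inside that range. With only the electronic barrier of a further step in hand: add 12.6 kcal/mol, keep 2.8 kcal/mol as margin; at least four of five counted steps lay inside. Applied here the rule yields 66.7 kcal/mol, the calculation 68.0 kcal/mol; that leaves 1.3 kcal/mol, which is inside the margin.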